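I look at the step as drawn: `C[C:1]([O:8][C@@H:4](c1ccc(O)cc1)[CH:3]=[CH2:7])=[CH2:2]>>C[C:1](=[O:8])[CH2:2][CH2:7]/[CH:3]=[CH:4]/c1ccc(O)cc1`. The forecaster pictured C1, C2, C7, C3, C4 and O8 as one cyclic array of six atoms. The step drawn here, read from left to right, is a Claisen-type [3,3]-sigmatropic rearrangement of an allyl vinyl or allyl aryl ether, sulfide or amine.

I read the left side atom by atom. C1 carries a methyl group and is double-bonded to C2. C1 is also bonded to O8. O8 is bonded to C4. C4 carries the hydroxyphenyl ring and is bonded to C3. C3 is double-bonded to C7. So the chain runs C2, C1, O8, C4, C3, C7.

Now the right side. C2-C7 forms. O8-C4 breaks. C1-O8 rises to a double bond, and C1 is now a ketone carbon. C2-C1 drops to a single bond. C4-C3 rises to a double bond. C3-C7 drops to a single bond. The ring stays on C4.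

Next I follow the forecast through the groups. The forecaster reasoned that the methyl group on C1 would lower the barrier somewhat. The forecaster judged the aryl ring on C4 to be the more important group. It reasoned that this ring would stabilize positive character at C4. It expected O8-C4 to stretch well ahead of C2-C7 for that reason. The forecaster pictured a somewhat dissociative transition state with O8-C4 considerably elongated and C2-C7 still long. The forecaster argued that the boat shape would carry a penalty against a chair. It reasoned that eclipsing and poorer orbital overlap would cause that penalty. It thought the substrate would be a fairly fast case. It expected the boat penalty to come on top of that in its figure for the barrier. It guessed one length for each of the two bonds. It expected the bond orders to be exchanged evenly enough for a central transition state.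

Now I turn to the calculation. Unless something else is named, an energy here is a free energy (harmonic, 1 atm) at ωB97M-V/def2-TZVP on geometries from B3LYP-D3(BJ)/def2-SVP in the gas phase and a barrier is counted from the reactant at its lowest located minimum. The transition state computed for this step is a boat. How high is the climb? In the calculation, keeping the structures of the saddle point and of the minima on both sides as B3LYP-D3(BJ)/def2-SVP gave them, the barrier in free energy (harmonic, 1 atm) above the reactant at its lowest located minimum in the gas phase is 24.0 kcal/mol at B3LYP-D3(BJ)/def2-SVP, 33.5 kcal/mol at M06-2X/6-31G(d), 32.8 kcal/mol at ωB97X-D/def2-SVP, 30.4 kcal/mol at ωB97X-D/def2-TZVP and 31.6 kcal/mol at ωB97M-V/def2-TZVP. The blind forecast of 29.0 kcal/mol for the barrier in free energy (harmonic, 1 atm) above the reactant at its lowest located minimum at ωB97M-V/def2-TZVP//B3LYP-D3(BJ)/def2-SVP in the gas phase was 2.6 kcal/mol too low.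

I note the energy of the whole step too. It carries a -22.5 kcal/mol reaction energy at ωB97M-V/def2-TZVP//B3LYP-D3(BJ)/def2-SVP in the gas phase, in free energy (harmonic, 1 atm), between the reactant and the product, each at its lowest located minimum.

Now the saddle point itself. It has a single imaginary frequency of 290i cm-1. C2-C7 makes up 47% of the stretching of the two forming and breaking bonds in the imaginary mode, and O8-C4 makes up 53% of the stretching of the two forming and breaking bonds in the imaginary mode.

I take the breaking bond now. I start from O8-C4 measuring 1.43 Å at the reactant end of the path. Then comes O8-C4 measuring 2.00 Å at the transition state. The forecast of 2.05 Å for O8-C4 was 0.05 Å too long, which counts as a hit.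

Now the forming bond. I find C2-C7 measuring 1.53 Å at the product end of the path. The same bond appears as C2-C7 measuring 2.63 Å at the transition state. The forecast of 2.30 Å for C2-C7 was 0.33 Å too short.

One measure is still open. By bond order is meant the Wiberg bond order in the IAO basis, by charge the IAO charge, at B3LYP-D3(BJ)/def2-SVP. The optimised saddle point has C2-C7 with a bond order of 0.20 at the transition state and O8-C4 with a bond order of 0.36. I put these against the two ends of the path. C2-C7 stands at 20% of its change in bond order, and O8-C4 stands at 61% of its change in bond order. On average the two forming and breaking bonds stand at 41% of their change in bond order. I also read a synchronicity of 0.50 at the transition state. The blind forecast that the transition state would be central holds: this is a central transition state.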